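How much of the new bond between the two ends of this carbon chain exists at the saddle point of the step? The reaction as drawn is `CCO[C:11](/[CH:4]=[CH:8]\[CH:9]=[CH2:5])=[CH:1]/[CH:10]=[CH2:3]>>CCO[C:11]1=[CH:4]/[CH:8]=[CH:9]\[CH2:5][CH2:3]/[CH:10]=[CH:1]\1`. Read from one end, the chain runs C5, C9, C8, C4, C11, C1, C10, C3, and its four double bonds are C5-C9, C8-C4, C11-C1 and C10-C3. C5 and C3 are the two methylene ends, and an ethoxy group sits on C11, while the other chain carbons bear hydrogen alone. The product is a ring of eight carbons with three double bonds. C5-C3 forms, which closes the ring. C9-C8, C4-C11 and C1-C10 rise to double bonds, and C5-C9, C8-C4, C11-C1 and C10-C3 drop to single bonds.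

How close are the two ends at the saddle point? The optimised structure has a C5-C3 distance of 2.31 Å at the transition state, set against a C5-C3 distance of 1.53 Å at the product end of the path. By bond order is meant the Wiberg bond order in the IAO basis, by charge the IAO charge, at B3LYP-D3(BJ)/def2-SVP. C5-C3 has made 29% of its change in bond order at the transition state, with a bond order of 0.31 for C5-C3. The saddle point is early.

What has the rest of the chain done by this point? Around the ethoxy-bearing carbon, the saddle point shows a bond order of 1.42 for C11-C1 at the transition state and a bond order of 1.28 for C4-C11. Toward C5 stand a bond order of 1.54 for C5-C9, a bond order of 1.33 for C9-C8 and a bond order of 1.52 for C8-C4. Toward C3 stand a bond order of 1.53 for C10-C3 and a bond order of 1.35 for C1-C10.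

Does either chain end take on charge as the two approach? The calculation assigns C5 with a charge of -0.25 e at the reactant end of the path and C5 with a charge of -0.24 e at the transition state. The partner carbon appears as C3 with a charge of -0.29 e at the reactant end of the path and C3 with a charge of -0.27 e at the transition state.

The step drawn here, read from left to right, is an 8 pi electrocyclic ring closure of an octatetraene. The overall barrier would be counted from the lowest conformer of the tetraene; the reactant end of the computed path is a coiled form of the chain that lies above that conformer, so the height given here, counted from that end, is smaller and is not the overall barrier of the reaction. Energies are given in free energy (harmonic, 1 M) at ωB97M-V/def2-TZVP//B3LYP-D3(BJ)/def2-SVP in the gas phase and a barrier is counted from the minimum at the reactant end of the path, unless something else is named.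

How high is the climb? The calculation gives a 9.8 kcal/mol barrier at ωB97M-V/def2-TZVP//B3LYP-D3(BJ)/def2-SVP in the gas phase, in free energy (harmonic, 1 M), above the minimum at the reactant end of the path. And where does the step end? Closing the ring comes with a -20.4 kcal/mol reaction energy at ωB97M-V/def2-TZVP//B3LYP-D3(BJ)/def2-SVP in the gas phase, in free energy (harmonic, 1 M), between the minima at the two ends of the path.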